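How high is the barrier when an amide turns? I turn to the drawings. I have three of them and one motion to follow. The step, each time, is a rotation around the bond from carbon to nitrogen of a tertiary amide. I take my numbers from a single origin. Both energies and geometries are those of OrbMol v2 (a neural network potential). I begin with case A, `CN1[CH2:1][N:2]([CH2:5]C1=O)[C:6](=[O:4])[C@H:3]1CN(CC1)c1ccc(Cl)c(C(F)(F)F)c1`. The axis is C6-N2. C6 carries O4 and C3, a carbon of a five-membered ring whose nitrogen holds a phenyl ring with chlorine and trifluoromethyl groups. N2 sits in a second five-membered ring, with C1 and C5 as its neighbours. C1 leads to a nitrogen with a methyl group, and C5 leads to a ring carbonyl. In the first minimum C1 of case A stands on the side of O4, and in the second minimum C5 does. At the transition state C6-N2 of case A comes to 1.44 Å; it is 1.35 Å in the first minimum and 1.36 Å in the second minimum. A turn about C6-C3 of case A comes with the motion. Now I look at case B, `[C@H:14]1(CC[CH2:9][N:8]1[C:7](=[O:13])[CH2:11]C1CCCC1)[C:12]([NH:10]Cc1cccc(Cl)c1)=O`. The axis is C7-N8. C7 carries O13 and C11, a methylene group joined to a cyclopentyl ring. N8 belongs to a five-membered ring, where C9 is a methylene group and C14 bears the amide carbon C12. The nitrogen on C12 holds H10 and a chlorobenzyl group. In the first minimum C14 of case B stands on the side of O13, and in the second minimum C9 does. C7-N8 of case B moves from 1.35 Å through 1.44 Å at the transition state to 1.36 Å. The distance H10···O13 of case B reads 2.9 Å at the saddle point, against 2.0 Å in the first minimum and 5.8 Å in the second minimum. A turn about C12-C14 of case B comes with the motion. A turn about C7-C11 of case B comes with the motion. Last I read case C, `N(c1[c:18]([C:16]([N:17]2[CH2:20]C[S+]([O-])C[CH2:19]2)=[O:15])cc(C(C)(C)C)s1)C(=O)Nc1cccc2c1cccc2`. The axis is C16-N17. C16 carries O15 and C18, a thiophene carbon. That thiophene also bears a tert-butyl group and a urea arm ending in a naphthyl group. N17 sits in a six-membered ring with C19 and C20 as its neighbours, and a sulfur bearing oxygen lies opposite N17. In the first minimum C20 of case C stands on the side of O15, and in the second minimum C19 does. In the first minimum C16-N17 of case C is 1.37 Å, at the transition state 1.44 Å, in the second minimum 1.37 Å. A turn about C18-C16 of case C comes with the motion. The potential was fitted to ωB97M-V in def2-TZVPD. How do the barriers rank? Numbers mean gas-phase electronic energy, counted from the starting minimum. I write down a barrier of 15.1 kcal/mol for case A. Beside it I set a saddle point 20.3 kcal/mol above the start for case B and a saddle point 9.8 kcal/mol above the start for case C. Each barrier comes from one starting conformer only. The end of case A lies 3.5 kcal/mol above the start, and the end of case B lies 6.1 kcal/mol above the start. The end of case C lies at 0.1 kcal/mol against the start, which counts as level. C20 and C19 of case C are alike in the drawing, so any gap between the ends comes from the shape of the rest. I now line up the three barriers. Ranked by rising barrier: case C, case A, case B. I note the limits of my path. A single transition state was located for each molecule, and more may exist. I compare the three frames once again. The molecules differ in more than the groups beside the axis.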